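Question: for the addition of an aryl azide to a methyl-substituted cyclopropene, how high is the barrier, how long are the two forming bonds at the saddle point, and where along the way does that saddle point lie?

The forecaster could see the drawn structures, the list of bonds that change, and the level and medium asked for; it could see no energy, no length and no bond order from the calculation. The structures are these: partner A is `N#Cc1ccc([N:3]=[N+:4]=[N-:1])cc1`, which bears N1, N3 and N4, and partner B is `C[C:9]1=[CH:7]C1`, which bears C7 and C9. In partner A the nitrogen N3 carries the aryl ring, whose far end bears a cyano group, N4 is the middle nitrogen and N1 the terminal one. In partner B the carbon C9 bears the methyl group and C7 a hydrogen, and both belong to a three-membered ring. N3-C9 forms and N1-C7 forms, so a new ring closes onto the small one, as the whole reaction shows: `N#Cc1ccc([N:3]=[N+:4]=[N-:1])cc1.C[C:9]1=[CH:7]C1>>C[C@:9]12C[C@H:7]1[N:1]=[N:4][N:3]2c1ccc(C#N)cc1`.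

The forecaster reasoned that the small ring makes partner B a very reactive partner, and that relief of the ring's tension on rehybridisation should bring the barrier below that of a plain alkene. It thought that the cyano group pulls electron density out of the azide, so that the empty orbital of the azide should pair with the filled orbital of the methyl-bearing alkene. The forecaster concluded that the barrier should stay small for an addition of this kind. On the lengths, the forecaster argued that the terminal nitrogen would be the electrophilic end and would go to the carbon without the methyl group. That bond was expected to be the shorter of the two at the saddle point, while the other bond was expected to stay longer because methyl and aryl groups both sit at its ends. The forecaster judged that a reaction releasing much energy should have a saddle point close to the reactants.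

Now the computed geometry. At the saddle point the reacting atoms form a ring of five atoms, and the path runs in one stage. The optimised structure has an N3-C9 distance of 2.35 Å at the transition state. The forecast of 2.35 Å for N3-C9 was exactly right, which counts as a hit. The other forming bond comes out as an N1-C7 distance of 2.17 Å. For this second contact, the forecast of 2.15 Å for N1-C7 was 0.02 Å too short, which counts as a hit.

Next the energy, for which a convention is needed: barriers are counted from the complex of the two partners; unless something else is named they are given in electronic energy, in the gas phase, at ωB97M-V/def2-TZVP//B3LYP-D3(BJ)/def2-SVP. With the geometries fixed, the methods can be set side by side: keeping the structures of the saddle point and of the minima on both sides as B3LYP-D3(BJ)/def2-SVP gave them, the barrier in electronic energy above the complex of the two partners in the gas phase is 15.4 kcal/mol at B3LYP-D3(BJ)/def2-SVP, 15.3 kcal/mol at PBE0-D3(BJ)/def2-SVP, 16.7 kcal/mol at PBE0-D3(BJ)/def2-TZVP, 19.5 kcal/mol at ωB97X-D/def2-SVP and 19.9 kcal/mol at ωB97M-V/def2-TZVP. As to the height of the climb, the blind forecast of 12.0 kcal/mol for the barrier in electronic energy above the complex of the two partners at ωB97M-V/def2-TZVP//B3LYP-D3(BJ)/def2-SVP in the gas phase was 7.9 kcal/mol too low. The far end of the path is described by a reaction energy in electronic energy between the minima at the two ends of the path at ωB97M-V/def2-TZVP//B3LYP-D3(BJ)/def2-SVP in the gas phase that comes to -49.7 kcal/mol.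

What remains is how far the bonds have come, and here by bond order is meant the Wiberg bond order in the IAO basis, by charge the IAO charge, at B3LYP-D3(BJ)/def2-SVP. In the calculation, N3-C9 has covered 21% of the way to its product bond order at the transition state, and N1-C7 has covered 28% of the way to its product bond order. Over both, the two forming bonds have made 24% of their change in bond order on average. Concerning the place of the saddle point on the path, the blind forecast that the transition state would be early holds: this is an early transition state.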